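`O=[S@@:5]1[CH2:8][C:9](c2ccc(Br)cc2)=[CH:7][CH2:3][O:2]1`

The reactant is a ring of six atoms: S5, C8, C9, C7, C3 and O2, in that sequence. S5 carries an exocyclic oxygen beside its two ring bonds, one to C8 and one to O2. C8 is a methylene group next to sulfur, and C3 is a methylene group next to the ring oxygen O2. C9 bears the para-bromophenyl group and is drawn with a double bond to C7, which carries one hydrogen. The aryl group thus stands on the ring carbon next to C8.

Which bonds have to change? Two bonds break, C8-S5 and C3-O2, and the ring comes apart into two molecules, sulfur dioxide `O=[S:5]=[O:2]` and the aryl-substituted diene `[CH2:3]=[CH:7][C:9](=[CH2:8])c1ccc(Br)cc1`. C8-C9 rises to a double bond. C7-C3 rises to a double bond. C9-C7 drops to a single bond, and O2-S5 rises to a double bond. The aryl group stays on C9 in the diene. At the transition state the reacting atoms form a ring of six atoms.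

Where do the paths part? Each path makes all of these changes, so the fork lies in the shape of the transition state, exo or endo, and the list of bonds stays the same. The exo path starts from `O=[S@@:5]1[CH2:8][C:9](c2ccc(Br)cc2)=[CH:7][CH2:3][O:2]1`, and the endo path starts from `O=[S@:5]1[CH2:8][C:9](c2ccc(Br)cc2)=[CH:7][CH2:3][O:2]1`. The two drawings are mirror images, but either enantiomer can take either path, and both paths end in the same two molecules.

What should set the two paths apart? The forecaster reasoned that the two paths shared one ring with the same substituents, so any difference would have to come from the transition state. It argued that the aryl group and the bromine would act equally in both paths. The forecaster thought that the exocyclic oxygen would carry a large partial negative charge. The forecaster pictured this oxygen lying close to the developing diene in the endo geometry. It reasoned that the contact would give a weak attraction that the exo geometry would lack. The forecaster expected that the endo path would have the lower barrier. It also guessed a definite size for the gap between the two barriers.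

Now the energies: unless something else is named, an energy here is an electronic energy at ωB97M-V/def2-TZVP on geometries from B3LYP-D3(BJ)/def2-SVP in the gas phase, and a barrier is counted from the reactant at its lowest located minimum. On the order of the two barriers, the blind forecast that the endo path would have the lower barrier holds: the barrier in electronic energy above the reactant at its lowest located minimum at ωB97M-V/def2-TZVP//B3LYP-D3(BJ)/def2-SVP in the gas phase on the exo path, 25.5 kcal/mol, is higher than that on the endo path, 23.1 kcal/mol. As for the size of the gap, the blind forecast of 1.5 kcal/mol for the gap by which the endo path would lie below the other, both barriers taken in electronic energy above the reactant at its lowest located minimum at ωB97M-V/def2-TZVP//B3LYP-D3(BJ)/def2-SVP in the gas phase, came out 0.9 kcal/mol too small, which counts as a hit.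

How do the two barriers stand side by side? In the calculation, the barrier in electronic energy above the reactant at its lowest located minimum at ωB97M-V/def2-TZVP//B3LYP-D3(BJ)/def2-SVP in the gas phase of the endo path lies 2.4 kcal/mol below that of the exo path. With these numbers in place, the endo path is favoured over the exo path, of the paths computed. Beside them stands a second pair of barriers, for which the barrier in electronic energy above the reactant at its lowest located minimum at B3LYP-D3(BJ)/def2-SVP in the gas phase on the exo path, 20.7 kcal/mol, is higher than that on the endo path, 18.8 kcal/mol.

How do the two sides of the reaction compare on each path? The reaction energy in electronic energy between the separate, relaxed molecules of the two sides at ωB97M-V/def2-TZVP//B3LYP-D3(BJ)/def2-SVP in the gas phase on the exo path, 9.9 kcal/mol, and that on the endo path, 9.9 kcal/mol, are about the same.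

What do the two transition states have in common? By bond order is meant the Wiberg bond order in the IAO basis, at B3LYP-D3(BJ)/def2-SVP. Placed along the reaction path, the transition state is central in both paths. Beyond this, the two paths are about the same in the C3-O2 distance, the mean share of their change in bond order that the two breaking bonds have made and the synchronicity, all at the transition state.

In what do the two saddle points differ? The optimised exo structure has C8-S5 at 2.28 Å and C3-O2 at 1.99 Å at the exo transition state. The optimised endo structure has C8-S5 at 2.21 Å and C3-O2 at 2.01 Å at the endo transition state. Set side by side, C8-S5 at the exo transition state, 2.28 Å, is longer than that bond at the endo transition state, 2.21 Å.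

And the C8-S5 distance at the transition state, beside the barrier?

In this pair the lower barrier in electronic energy above the reactant at its lowest located minimum at ωB97M-V/def2-TZVP//B3LYP-D3(BJ)/def2-SVP in the gas phase goes with the shorter C8-S5 distance at the transition state.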